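`[CH2:1]=[S+:8][O-:4].FC(F)(F)[C:2]#[CH:6]>>FC(F)(F)[C:2]1=[CH:6][O:4][S:8][CH2:1]1`

`[CH2:1]=[S+:8][O-:4].O=[N+]([O-])c1ccc([C:2]#[CH:6])cc1>>O=[N+]([O-])c1ccc([C:2]2=[CH:6][O:4][S:8][CH2:1]2)cc1`

The two reactions drawn here belong to one class: read from left to right, each is a 1,3-dipolar cycloaddition of a sulfine (a thiocarbonyl oxide) to an alkyne.

One swap separates the two drawings: the trifluoromethyl member has a trifluoromethyl group on C2 of the alkyne, and the 4-nitrophenyl member has a 4-nitrophenyl group there. The sulfine is the same molecule in both: methylene carbon C1 is double-bonded to S8, which carries the formal plus charge, and S8 is singly bonded to O4, which carries the formal minus charge. Each alkyne is terminal: C2 is triply bonded to C6, and C6 bears one hydrogen. In the trifluoromethyl member, C2 is attached to the carbon holding the three fluorines. In the 4-nitrophenyl member, C2 is attached to a benzene ring carbon, and the nitro group sits on the ring carbon opposite. Note to self: in both members the varied group sits directly on C2, an atom that gains a bond. Two bonds form, C1-C2 and O4-C6, and no bond breaks as drawn. C1-S8 drops to a single bond, and C2-C6 is drawn as a double bond in the products. Each product is a five-membered ring of C1, C2, C6, O4 and S8, with the formal charges on S8 and O4 gone, the varied group on C2 and the hydrogen on C6.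

At 1.0 kcal/mol or less a gap counts as too close to call; every barrier below is an electronic energy in the gas phase; each structure is the one optimised at B3LYP-D3(BJ)/def2-SVP, whatever the level of its energy; for either member a barrier is the height above the separated molecules. At M06-2X/def2-TZVP one finds a barrier of 17.7 kcal/mol for the trifluoromethyl member and of 23.0 kcal/mol for the 4-nitrophenyl member, a gap of 5.3 kcal/mol with the trifluoromethyl member as the lower. At ωB97M-V/def2-TZVP, the trifluoromethyl member has a barrier of 17.8 kcal/mol and the 4-nitrophenyl member one of 23.1 kcal/mol; the gap is 5.3 kcal/mol, and the lower barrier is the trifluoromethyl member's. From M06-2X/def2-TZVP to ωB97M-V/def2-TZVP the trifluoromethyl member's barrier moves by +0.1 kcal/mol and the 4-nitrophenyl member's by +0.1 kcal/mol: taken as the 4-nitrophenyl member's barrier less the trifluoromethyl member's, the gap is +5.3 kcal/mol before the change and after, no move to the tenth. Over 566 counted pairs, made of 461 reactions of this class, a single barrier moves by a median of 0.6 kcal/mol, the gap of a pair by a median of 0.2 kcal/mol, signs left aside; eight of ten gaps keep within 0.5 kcal/mol; of the 259 pairs whose gap is called at M06-2X/def2-TZVP, the order is kept at ωB97M-V/def2-TZVP by 251, turned round by none and too close to call for 8; this pair is among those counted. When a further pair of the class is taken up, take the gap at M06-2X/def2-TZVP as the estimate of the gap at ωB97M-V/def2-TZVP, usually to within 0.5 kcal/mol; a single barrier is another matter: its median move, 0.6 kcal/mol, is at least twice the gap's, 0.2 kcal/mol; these numbers are on the change of level alone, not on how true either level is. The gap of this pair moves by 0.0 kcal/mol, which lies within the 0.5 kcal/mol of eight in ten; the pair's order holds: the trifluoromethyl member has the lower barrier at M06-2X/def2-TZVP and at ωB97M-V/def2-TZVP.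

How often such an estimate holds was counted on some computed cases of the class; for further cases it may hold less often.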